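`Clc1ccc([NH2+:5][BH3-:8])cc1.C[C:4](C(F)(F)F)=[O:9]`

What happens when the adduct of para-chloroaniline and borane meets a trifluoromethyl ketone, and how high is the barrier of that step?

On the nitrogen N5 of `Clc1ccc([NH2+:5][BH3-:8])cc1` sit the para-chlorophenyl ring, the boron B8 and two hydrogens, one of which is named H5. The boron carries three hydrogens, one of which is named H8. As drawn, N5 bears a formal positive charge and B8 a formal negative charge. In `C[C:4](C(F)(F)F)=[O:9]` the carbonyl carbon C4 carries a methyl group and a trifluoromethyl group, and it is doubly bonded to the oxygen O9. Hydrogens thus stand on two neighbouring atoms of the adduct, N5 and B8, and the ketone has its double bond between C4 and O9.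

The step as drawn is `Clc1ccc([NH2+:5][BH3-:8])cc1.C[C:4](C(F)(F)F)=[O:9]>>Clc1ccc([NH:5][BH2:8])cc1.C[C@@H:4](C(F)(F)F)[OH:9]`. Reading the two sides against each other, H8 leaves boron and ends on carbon: B8-H8 breaks and H8-C4 forms. H5 leaves nitrogen and ends on oxygen: H5-N5 breaks and H5-O9 forms. C4-O9 drops to a single bond. Two bonds form and two break in the same step. No bond of the para-chlorophenyl ring or of the trifluoromethyl group changes. The ketone has become the alcohol `C[C@H:4]([OH:9])C(F)(F)F`, whose carbon C4 carries four different groups: the methyl group, the trifluoromethyl group, the former H8 and O9. The adduct has become `[BH2:8][NH:5]c1ccc(Cl)cc1`, in which N5 keeps the ring and one hydrogen, B8 keeps two hydrogens, the two atoms stay bonded, and neither bears a formal charge.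

Each number in a solvent rests on single points at the gas-phase geometries, in electronic energy at B3LYP-D3(BJ)/def2-SVP, and is set against the gas phase; the barrier is counted from the complex of the two partners; up to 0.5 kcal/mol counts as about the same. The calculation gives a barrier of 6.6 kcal/mol in the gas phase. In acetonitrile the conductor-like model raises the barrier by 2.0 kcal/mol and SMD raises it by 3.1 kcal/mol. In toluene the conductor-like model raises the barrier by 1.1 kcal/mol and SMD raises it by 1.3 kcal/mol. Of the two solvents in the conductor-like model, acetonitrile gives the higher barrier, by 0.9 kcal/mol. The charges are IAO charges. The named atoms are the nitrogen N5, the boron B8, the hydrogens H5 and H8, the carbon C4 and the oxygen O9; at them H5-N5 and B8-H8 break, H5-O9 and H8-C4 form, and C4-O9 drops to a single bond. At the transition state the named atoms bear 0.11 e less charge, signs aside, than at the reactant end of the path. Of every 100 steps computed alike whose named atoms bear over 0.10 e less charge, signs aside, at the transition state, acetonitrile in the conductor-like model lowers the barrier in 31, leaves it about the same in 35 and raises it in 34: this step is one of the 34 with the higher barrier; in SMD acetonitrile raises this step's barrier.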